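At the reactant end of the path no bond has started to change, and the two molecules are still separate: `C[C:3]#[N+:6][CH2-:2].C[C:1]#[C:5]c1cccnc1>>C[C:3]1=[N:6][CH2:2][C:5](c2cccnc2)=[C:1]1C`. The step drawn here, read from left to right, is a 1,3-dipolar cycloaddition of a nitrile ylide to an alkyne.

Take the ylide. Its three reacting atoms form a chain, C3, N6 and C2. C3 carries a methyl group and is joined to N6 by a triple bond. N6 carries the formal positive charge and has no group of its own. C2 is a methylene end with two hydrogens and the formal negative charge, joined to N6 by a single bond. Nothing else hangs on that chain, and the molecule as a whole is neutral.

Now the alkyne. C1 and C5 are the two carbons of its triple bond, and its two ends differ. C1 carries a methyl group. C5 carries a pyridine ring, joined through a ring carbon that has one carbon between it and the ring nitrogen. That ring nitrogen is not a reacting atom, and the pyridine ring stands unchanged in the product as drawn.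

What has to happen can be read straight from the two drawings. Two bonds form, and both run between the partners. C3-C1 forms and joins the two carbons that carry methyl groups. C2-C5 forms and joins the methylene end to the carbon that carries the pyridine ring. N6 takes no new partner. The two ends of the ylide chain close onto the two ends of the alkyne, so the drawn product is a ring of five atoms: C3, N6, C2, C5 and C1.

Look next at the bonds inside that ring. C1-C5 is triple in the alkyne and double in the product, and it still links the same two carbons, with the methyl group on C1 and the pyridine ring on C5. The carbon-nitrogen triple bond of the ylide appears in the product as a double bond, with the methyl group still on its carbon. C2 stands between N6 and C5 as a ring methylene, still with its two hydrogens. The formal charges of the ylide are gone from the product, which is drawn neutral throughout. Both methyl groups and the pyridine ring stay on the atoms that carried them at the start.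

Energies are electronic, at B3LYP-D3(BJ)/def2-SVP in the gas phase, counted from the complex of the two partners; how far a bond has come means the share made of its change in Wiberg bond order between the path's two ends. The barrier comes to 11.7 kcal/mol, the reaction energy to -85.1 kcal/mol. The saddle point has C3-C1 at 2.34 Å (bond order 0.24) and C2-C5 at 2.61 Å (bond order 0.16). 19%: so far, on the mean, the two forming bonds have come at the saddle point; over 207 steps of the class, computed alike, the median is 19%, and the middle eight tenths run from 16% to 20%: this step lies at that median. Of these steps the half with a reaction energy of -86.8 kcal/mol or under has its saddle points at a median of 18%, the other half at 19%: within a point of each other: in this class the two halves do not part; this step is of the less downhill half. Its class beside two others computed alike, in the order of their median reaction energies; each gives that median and the median of how far the bonds have come at the saddle points: this step's own class, 207 steps: -86.8 kcal/mol, 19%; 106 steps of the kind a Wolff rearrangement: -23.2 kcal/mol, 40%; 167 steps of the kind a [2+2] cycloreversion of a beta-lactone to a ketene and a carbonyl compound: +25.3 kcal/mol, 62%. On a next step of this step's class allow for 3 points to either side of the class's median: eight of ten or more of its steps lie within that. At the more reliable ωB97M-V/def2-TZVP the median reaction energy for the Wolff rearrangement would be about -33 kcal/mol in place of -23.2 kcal/mol.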